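`C[C:5]#[N+:9][S-:8].FC(F)(F)[N:2]=[CH2:1]>>C[C:5]1=[N:9][S:8][CH2:1][N:2]1C(F)(F)F`

`C[C:5]#[N+:9][S-:8].N#CC[N:2]=[CH2:1]>>C[C:5]1=[N:9][S:8][CH2:1][N:2]1CC#N`

The two reactions shown share their class: either one, taken from left to right as drawn, is a 1,3-dipolar cycloaddition of a nitrile sulfide to an imine.

Both the trifluoromethyl member and the cyanomethyl member have the same nitrile sulfide on the left-hand side, `C[C:5]#[N+:9][S-:8]`, with a methyl group on C5, a triple bond C5-N9, a formal positive charge on N9 and a formal negative charge on S8. Its partner on that side is an imine in each member, with a methylene carbon C1 doubly bonded to N2. On the right-hand side of each member stands one neutral molecule with a five-membered ring. The ring closes through C5, N9, S8, C1 and N2. Two bonds form in both members: C5-N2 and S8-C1. No bond breaks as drawn. C5-N9, a triple bond on the left-hand side, is a double bond on the right-hand side, and N2-C1 drops to a single bond. The formal charges on N9 and S8 are gone. The one group that is changed stands on N2, an atom whose bonds change: a trifluoromethyl group in the trifluoromethyl member, a cyanomethyl group in the cyanomethyl member. It stands on the imine nitrogen on the left-hand side and on the ring nitrogen between C1 and C5 on the right-hand side. In the cyanomethyl member the cyano group is attached to N2 through a methylene carbon.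

Neither the kind of energy nor the level changes: each number is an electronic reaction energy at B3LYP-D3(BJ)/def2-SVP; the structures of reactants and products were optimised once, in the gas phase, and both media use them; a difference of 1.0 kcal/mol or less is too close to call; above that, the lower reaction energy is the more negative or less positive one; one definition serves both members: right-hand side less left-hand side, taken between the separate, relaxed molecules of the two sides. Taken in the gas phase, the reaction energy is -42.5 kcal/mol in the trifluoromethyl member's case and -43.7 kcal/mol in the cyanomethyl member's: a difference of 1.2 kcal/mol, and the cyanomethyl member lies lower. The trifluoromethyl member has a reaction energy of -36.8 kcal/mol in a conductor-like polarizable continuum model of acetonitrile, the cyanomethyl member one of -39.9 kcal/mol; the cyanomethyl member's reaction energy is the lower of the two, by 3.1 kcal/mol. The cyanomethyl member's reaction energy less the trifluoromethyl member's equals the energy of an exchange on paper, in which the cyanomethyl member's reaction runs forwards and the trifluoromethyl member's backwards. Putting the conductor-like model of acetonitrile in place of the gas phase shifts the trifluoromethyl member's reaction energy by +5.7 kcal/mol and the cyanomethyl member's by +3.8 kcal/mol: the difference goes from -1.2 kcal/mol to -3.1 kcal/mol, a change of 1.9 kcal/mol. From 56 reactions of this class 67 pairs were formed and counted: a pair's difference changes by a median of 1.8 kcal/mol, against 2.6 kcal/mol for a reaction energy alone, both as sizes; in eight pairs out of ten the change is 2.4 kcal/mol or less; for the 51 pairs that can be ranked in the gas phase, the ranking in the conductor-like model of acetonitrile is the same in 48, reversed in 1 and too close to call in 2; this pair was itself counted. Given a further pair from this class, estimate the difference in the conductor-like model of acetonitrile by the one in the gas phase; eight times out of ten the two lie within 2.4 kcal/mol; the lower member stays the lower in 48 of 51 pairs that can be ranked; for a single reaction energy the median shift is 2.6 kcal/mol, above the difference's 1.8 kcal/mol yet under two times that; the accuracy of the continuum model is not what these counts test. Carried over unchanged, this pair's difference would be off by 1.9 kcal/mol, within the 2.4 kcal/mol allowed; the cyanomethyl member stays the lower member, in the gas phase and in the conductor-like model of acetonitrile.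

How often such an estimate holds was counted on some computed cases of the class; for further cases it may hold less often.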